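Note to self on this one. Bonds to settle in `FC(F)(F)c1cccc(C[C:9]#[CH:4])c1.C[S:7][OH:1]>>C[S@@:7]([C:9](Cc1cccc(C(F)(F)F)c1)=[CH2:4])=[O:1]`: C4-H1 forms, C9-S7 forms, O1-H1 breaks. Reading the drawing, H1 starts on O1 and ends on the terminal alkyne carbon C4. S7, with its methyl group, ends on C9, the inner alkyne carbon, which also carries the methylene. O1 stays on S7, and O1-S7 goes from a single to a double bond. C4-C9 is drawn as a triple bond on the left and a double bond on the right. The ring and its trifluoromethyl group stand outside all of these changes.

As drawn, from left to right, this step is a syn addition of a sulfenic acid to an alkyne over five centres, giving the vinyl sulfoxide.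

Open questions for this single saddle point. How high is it? Which of several correct numbers do I mean when I write "the barrier"? How far apart do the kinds of energy put it, and how far apart do the levels? Where does the step end?

Convention for these notes: the level is ωB97M-V/def2-TZVP//B3LYP-D3(BJ)/def2-SVP in the gas phase and the energies are given in electronic energy, unless something else is named; a barrier is counted from the separated molecules. The calculation gives an 11.1 kcal/mol barrier in electronic energy above the separated molecules at ωB97M-V/def2-TZVP//B3LYP-D3(BJ)/def2-SVP in the gas phase.

That is my base number, so now I add terms one at a time. With the zero-point term included, the saddle point carries a 9.9 kcal/mol barrier in electronic energy with zero-point energy above the separated molecules at ωB97M-V/def2-TZVP//B3LYP-D3(BJ)/def2-SVP in the gas phase. Next in line is a 9.1 kcal/mol barrier in enthalpy above the separated molecules at ωB97M-V/def2-TZVP//B3LYP-D3(BJ)/def2-SVP in the gas phase.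

The free energy of activation is the free-energy difference between the saddle point and the separated reactants at a chosen temperature and standard state, the quantity that enters the rate constant in transition-state theory.

The first free-energy entry is a 23.2 kcal/mol barrier in free energy (harmonic, 1 atm) above the separated molecules at ωB97M-V/def2-TZVP//B3LYP-D3(BJ)/def2-SVP in the gas phase. Changing the treatment of the low modes leads to a 23.8 kcal/mol barrier in free energy (low modes after Grimme, 1 atm) above the separated molecules at ωB97M-V/def2-TZVP//B3LYP-D3(BJ)/def2-SVP in the gas phase. Now the standard state, with harmonic modes again: the calculation has a 21.3 kcal/mol barrier in free energy (harmonic, 1 M) above the separated molecules at ωB97M-V/def2-TZVP//B3LYP-D3(BJ)/def2-SVP in the gas phase. With both changes in place, the saddle point carries a 21.9 kcal/mol barrier in free energy (low modes after Grimme, 1 M) above the separated molecules at ωB97M-V/def2-TZVP//B3LYP-D3(BJ)/def2-SVP in the gas phase.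

Next question: how does the electronic barrier move from one level to another? Keeping the structures of the saddle point and of the minima on both sides as B3LYP-D3(BJ)/def2-SVP gave them, the barrier in electronic energy above the separated molecules in the gas phase is 4.2 kcal/mol at B3LYP-D3(BJ)/def2-SVP, 13.1 kcal/mol at M06-2X/6-311+G(d,p), 3.8 kcal/mol at PBE0-D3(BJ)/def2-TZVP, 13.2 kcal/mol at ωB97X-D/6-311+G(d,p) and 11.1 kcal/mol at ωB97M-V/def2-TZVP.

Each shift gets measured against the level that produced the geometries, one at a time. Set against B3LYP-D3(BJ)/def2-SVP, M06-2X/6-311+G(d,p)//B3LYP-D3(BJ)/def2-SVP raises the barrier, counted from the separated molecules, by 8.9 kcal/mol, both in electronic energy in the gas phase. Then, set against B3LYP-D3(BJ)/def2-SVP, PBE0-D3(BJ)/def2-TZVP//B3LYP-D3(BJ)/def2-SVP moves the barrier, counted from the separated molecules, by 0.4 kcal/mol, which counts as about the same, both in electronic energy in the gas phase. And set against B3LYP-D3(BJ)/def2-SVP, ωB97X-D/6-311+G(d,p)//B3LYP-D3(BJ)/def2-SVP raises the barrier, counted from the separated molecules, by 9.0 kcal/mol, both in electronic energy in the gas phase.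

Last question: where does the step lead? The step shows a reaction energy in electronic energy between the minima at the two ends of the path at B3LYP-D3(BJ)/def2-SVP in the gas phase that comes to -15.6 kcal/mol. The path shows a reaction energy in electronic energy between the minima at the two ends of the path at ωB97M-V/def2-TZVP//B3LYP-D3(BJ)/def2-SVP in the gas phase that comes to -23.0 kcal/mol.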